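`FC(F)(F)[C:1]#[N+:3][O-:9].C[C:7]1=[CH:6]CCCC1=O>>C[C@:7]12C(=O)CCC[C@H:6]1[O:9][N:3]=[C:1]2C(F)(F)F`

`FC(F)(F)[C:1]#[N+:3][O-:9].O=C1CCC[CH:6]=[C:7]1F>>O=C1CCC[C@H:6]2[O:9][N:3]=[C:1](C(F)(F)F)[C@@:7]12F`

As drawn, from left to right, either reaction is a 1,3-dipolar cycloaddition of a nitrile oxide to an alkene.

Common to both reactions is the nitrile oxide. Its C1 bears a trifluoromethyl group and is triple-bonded to N3, which carries a formal positive charge; N3 is bonded to O9, which carries a formal negative charge. The partner in each case is a six-membered ring ketone with a double bond in the ring, C7-C6. C7 is bonded directly to the carbonyl carbon, while C6 bears a hydrogen and is linked back to the carbonyl carbon by a chain of three methylene groups. Two bonds form, C1-C7 and O9-C6, and no bond breaks. C7-C6 drops to a single bond, and C1-N3 goes from triple to double as drawn. The group that is changed stands directly on C7, an atom that gains a bond: the methyl member has a methyl group there, the fluoro member a fluorine atom. Each product is bicyclic, with a new five-membered ring of C1, N3, O9, C6 and C7 fused along C7-C6 to the original six-membered ring. C1 keeps its trifluoromethyl group and C6 its hydrogen. C7 ends up bonded to C1, C6, the carbonyl carbon and the changed group.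

All barriers here come from one level, B3LYP-D3(BJ)/def2-SVP, in the gas phase; gaps of 1.0 kcal/mol or less are left uncalled; for either member a barrier is the height above the separated molecules; no structure is optimised anew for the other kind of energy: geometries and harmonic frequencies are those of B3LYP-D3(BJ)/def2-SVP; the free energies are for 298.15 K, each molecule taken as an ideal gas at 1 atm; at the saddle point the two molecules move as one: of two molecules' translation and rotation only one molecule's is left, and the free energy counts that loss where the electronic energy does not.

The methyl member's barrier stands at 6.1 kcal/mol and the fluoro member's at 8.3 kcal/mol in electronic energy: the two lie 2.2 kcal/mol apart, and the methyl member has the lower barrier.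

In free energy one finds a barrier of 21.4 kcal/mol for the methyl member and of 22.5 kcal/mol for the fluoro member; between the two lies a gap of 1.1 kcal/mol, the methyl member being the lower.

Going from electronic energy to free energy, the barrier of the methyl member moves by +15.3 kcal/mol, that of the fluoro member by +14.2 kcal/mol; the gap between the two, counted as the fluoro member's barrier less the methyl member's, changes from +2.2 kcal/mol to +1.1 kcal/mol, by 1.1 kcal/mol.

Among 781 counted pairs that 884 reactions of the class form, barriers move by 13.0 kcal/mol in the median, gaps by 0.4 kcal/mol, each taken without its sign; in eight of ten pairs the gap moves by 0.8 kcal/mol at most; among the 445 pairs with a called gap in electronic energy the order is the same in free energy for 367, the other way round for none and too close to call for 78; this pair is among those counted.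

Turning to a further pair of the class, the estimate of the gap in free energy is the gap in electronic energy, to within 0.8 kcal/mol in eight cases of ten; the barriers themselves move at least twice as far: 13.0 kcal/mol in the median against 0.4 kcal/mol; these numbers leave aside how near the harmonic treatment comes to the truth.

Here the gap moves by 1.1 kcal/mol, which is beyond the allowance of 0.8 kcal/mol; the pair's order holds: the methyl member has the lower barrier in electronic energy and in free energy.

How often such an estimate holds was counted on some computed cases of the class; for further cases it may hold less often.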